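`COC(=O)[C:1](C#N)=[N+:9]=[N-:2].Cl[C:8]#[CH:4]`

C1-C8 and N2-C4 are the bonds to be made in `COC(=O)[C:1](C#N)=[N+:9]=[N-:2].Cl[C:8]#[CH:4]>>COC(=O)[C@:1]1(C#N)[N:9]=[N:2][CH:4]=[C:8]1Cl`, and none is drawn as broken outright.

The step drawn here, read from left to right, is a 1,3-dipolar cycloaddition of a diazo compound to an alkyne.

What are the two molecules on the left? In the diazo compound, C1 carries a methyl ester group and a cyano group and is linked to the chain of N9 and N2, with a formal positive charge on N9 and a formal negative charge on N2. The alkyne is a unit of two carbons, C8 and C4, joined by a triple bond.

What stands on the right? A single neutral molecule with a five-membered ring, which runs from C1 through N9, N2, C4 and C8 and closes back on C1.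

What happens to the multiple bonds at the reacting carbons? C1-N9 drops to a single bond. C8-C4 is a double bond in the ring.

Which way round does the alkyne add? C8, the carbon that bears the chlorine, is the one bonded to C1, and C4, the carbon that bears the hydrogen, is the one bonded to N2.

What is C1 in the product? With four different neighbours it is a stereocentre, and the product is drawn as one of its two mirror forms.

The energies are electronic, in the gas phase; both levels are run on one set of geometries, from B3LYP-D3(BJ)/def2-SVP; by reaction energy is meant the difference between the separate, relaxed molecules of the two sides.

This step's reaction energy reads -42.8 kcal/mol at B3LYP-D3(BJ)/def2-SVP and -44.8 kcal/mol at ωB97M-V/def2-TZVP; that is a shift of -2.0 kcal/mol.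

Within the class, over 479 counted steps, shifts run from -4.2 kcal/mol to -0.6 kcal/mol in eight cases of ten, with a median of -2.4 kcal/mol; this step, one of those counted, lies inside that span.

Given a further step of the class, the reaction energy at ωB97M-V/def2-TZVP is estimated as the one at B3LYP-D3(BJ)/def2-SVP less 2.4 kcal/mol, give or take 1.8 kcal/mol, as far as that span reaches from the median; what the margin covers is the shift's spread among the counted steps, not the error of either level.

On this step: -42.8 kcal/mol less 2.4 kcal/mol gives -45.2 kcal/mol, where ωB97M-V/def2-TZVP gives -44.8 kcal/mol, a gap of 0.4 kcal/mol, inside the margin.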